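`[CH3:4][OH:3].COC[C:2](C1CCCC1)=[O:1]`

Two groups flank the carbonyl carbon C2 in the reaction as drawn, `[CH3:4][OH:3].COC[C:2](C1CCCC1)=[O:1]>>[CH2:4]=[O:3].COC[C@@H:2](C1CCCC1)[OH:1]`: a cyclopentyl group and a methoxymethyl group. The step drawn here, read from left to right, is an uncatalysed transfer of two hydrogens from an alcohol to a carbonyl group. The alcohol is methanol, `[CH3:4][OH:3]`, whose carbon C4 carries H4 and two further hydrogens and whose oxygen O3 carries H3. The ketone, `COC[C:2](=[O:1])C1CCCC1`, has its oxygen O1 doubly bonded to C2, and its ether oxygen stands one carbon away from C2. H4 passes from C4 to C2: H4-C4 breaks and H4-C2 forms. H3 passes from O3 to O1: O3-H3 breaks and H3-O1 forms. C4-O3 rises to a double bond in formaldehyde, `[CH2:4]=[O:3]`. C2-O1 drops to a single bond in the second product, `COC[C@H:2]([OH:1])C1CCCC1`. In this alcohol, C2 bears four different groups: the hydroxyl group of O1 and the former H3, the former H4, the cyclopentyl group and the methoxymethyl group; one configuration at C2 is drawn. The level is B3LYP-D3(BJ)/def2-SVP throughout, and the kind of energy is electronic; no structure was relaxed in a solvent model: each such model acts on the gas-phase geometries as they are; the zero of every barrier is the separated molecules. The barrier of this step is 20.7 kcal/mol in the gas phase, 22.2 kcal/mol in a conductor-like polarizable continuum model of toluene: the change of medium shifts the barrier by +1.5 kcal/mol. Among the steps counted for the class, 249 in all, the median shift of the barrier is +1.4 kcal/mol; eight of ten lie between +1.0 kcal/mol and +1.7 kcal/mol; this step belongs to those counted and lies within that span. Where a further step of this class comes in, add 1.4 kcal/mol to the value in the gas phase, and the result estimates that step's barrier in the conductor-like model of toluene; that estimate has a margin of 0.4 kcal/mol, the span's greatest distance from the median; what the margin covers is the shift's spread among the counted steps, not a model's error. On the present step 20.7 kcal/mol plus 1.4 kcal/mol comes out at 22.1 kcal/mol; the barrier computed in the conductor-like model of toluene is 22.2 kcal/mol, and that leaves 0.1 kcal/mol, inside the margin; without the 1.4 kcal/mol of the rule the gap is 1.5 kcal/mol. With the geometries unchanged, a better level, ωB97M-V/def2-TZVP, gives this step a gas-phase barrier of 30.0 kcal/mol.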